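`CO[C:7](=O)[C@@:1]1(C)[CH:6]=[CH:3][C:2](Cl)=[CH:4]1`

At the reactant end of the path stands a ring of five carbon atoms. C1 is its one ring atom with four single bonds: it carries a methyl group and the ester group, whose carbon is C7, and its ring neighbours are C4 and C6. Around the rest of the ring run two double bonds, C3-C6 and C4-C2. C2 bears the chlorine, and C3, C4 and C6 each carry one hydrogen.

The reaction as drawn is `CO[C:7](=O)[C@@:1]1(C)[CH:6]=[CH:3][C:2](Cl)=[CH:4]1>>CO[C:7](=O)[C@H:4]1[C:1](C)=[CH:6][CH:3]=[C:2]1Cl`. The step drawn here, read from left to right, is a [1,5]-sigmatropic shift of an acyl group around a cyclopentadiene ring.

Compare the two sides atom by atom. On the right the ester group stands on C4, the neighbour of C1, and C4 has kept its hydrogen and now has four single bonds. C1 keeps its methyl group and C2 keeps the chlorine. C7 has its two oxygen atoms on both sides. C7-C4 forms and C7-C1 breaks. C1-C6 rises to a double bond, C2-C3 rises to a double bond, C4-C2 drops to a single bond and C3-C6 drops to a single bond.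

Following C7 from C1 to C4 along the path takes one yardstick for the bonds and one for the energy. Bond orders are Wiberg bond orders in the IAO basis and charges are IAO charges. Unless something else is named, an energy here is an electronic energy at B3LYP-D3(BJ)/def2-SVP in the gas phase and a barrier is counted from the minimum at the reactant end of the path.

Where does the transition state lie? The transition state comes at 51% of the stretch of the path in which the bonds change. The atom to look at on the way there is C7. At C7, once 50% of the stretch of the path in which the bonds change lies behind, the electronic energy at B3LYP-D3(BJ)/def2-SVP in the gas phase has come to 28.1 kcal/mol above the minimum at the reactant end of the path; C7-C4 measures 1.84 Å (bond order 0.45), C7-C1 measures 1.83 Å (0.48).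

How high is the barrier that C7 has to pass on its way from C1 to C4? It comes out as a 28.2 kcal/mol barrier above the minimum at the reactant end of the path, in electronic energy at B3LYP-D3(BJ)/def2-SVP in the gas phase. Beside it stands a 30.7 kcal/mol barrier above the minimum at the reactant end of the path, in electronic energy at ωB97M-V/def2-TZVP//B3LYP-D3(BJ)/def2-SVP in the gas phase.

Does the transition state stand early, late or in the middle of the way, going by the two bonds at C7? Early or late is judged here by the bond orders: on average the two forming and breaking bonds have come 50% of their way at the transition state (early under 40%, late over 60%), which makes it central; the place on the way, in per cent of the stretch, is a second measure.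

Do C7-C1 and C7-C4 change together, or does one of them run ahead of the other? Along the path C7-C1 and C7-C4 change together. Counted bond by bond, C7-C1 reaches half of its change at 51% of the stretch of the path in which the bonds change, and C7-C4 reaches half of its change at 52% of that stretch. Along the path the bonds change in one stage.

Past the transition state the atoms to look at are still C7, C1 and C4. For these, once 100% of the stretch of the path in which the bonds change lies behind, the electronic energy at B3LYP-D3(BJ)/def2-SVP in the gas phase has come to 7.6 kcal/mol above the minimum at the reactant end of the path; C7-C4 measures 1.55 Å (bond order 0.89), C7-C1 measures 2.23 Å (0.07). The point at 100% of that stretch is not the path's end: its energy stands 11.3 kcal/mol above the minimum at the product end of the path. The step as a whole has a reaction energy that comes to -3.7 kcal/mol between the minima at the two ends of the path, in electronic energy at B3LYP-D3(BJ)/def2-SVP in the gas phase.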